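Let us start with what sits where in the reactant on the board, `[CH2:2]=[CH:9][O:5][CH2:3][C:6](=[CH2:8])NC(C)=O`. The carbon C6 carries the acetamido group through its nitrogen. C6 is also joined to two further carbons: the methylene end C8, held by a double bond, and the methylene C3, held by a single bond. C3 carries the ether oxygen O5. On the far side of O5 we find the vinyl carbon C9, and C9 is double-bonded to the methylene end C2. C2, C3, C8 and C9 carry only hydrogens besides the chain itself. If we walk from C2 through C9, O5, C3 and C6 to C8, we have a chain of six atoms with a double bond at each end, and the acetamido group stands on C6, the middle carbon of the three-carbon piece C3, C6, C8.

What has to happen can be read from the product, `[CH2:3]=[C:6]([CH2:8][CH2:2][CH:9]=[O:5])NC(C)=O`. A new bond C2-C8 forms and O5-C3 breaks. C9-O5 rises to a double bond, which gives the aldehyde. C3-C6 rises to a double bond, which leaves the acetamido group on a new alkene. C2-C9 drops to a single bond, and C6-C8 drops to a single bond.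

The step drawn here, read from left to right, is a Claisen-type [3,3]-sigmatropic rearrangement of an allyl vinyl or allyl aryl ether, sulfide or amine.

At the transition state the reacting atoms form a ring of six atoms, and that ring is a boat.

What should we look for before any calculation? The forecaster expected one cyclic array of partly made and partly broken bonds, which would mean a path in a single stage. The forecaster reasoned that the nitrogen on C6 would stabilize partial positive character on the allyl piece as the carbon-oxygen bond loosened, which is probably mistaken, since an allyl cation carries its charge on the end carbons and the nitrogen stands on the middle one. It thought that this supposed stabilization should lower the barrier modestly relative to the bare parent system. It expected the boat to cost more than the chair. The forecaster inferred a figure for the barrier from those two effects. The forecaster reasoned that O5-C3 would be weaker than the bond to be made. It concluded that O5-C3 should change before C2-C8. The forecaster pictured the transition state roughly midway along the path.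

Now we turn to the calculation, and we fix our conventions on the board. Barriers are counted from the minimum at the reactant end of the path; unless something else is named they are given in electronic energy, in the gas phase, at B3LYP-D3(BJ)/def2-SVP. Charges are IAO charges and bond orders are Wiberg bond orders in the IAO basis.

The two bonds to watch are C2-C8 and O5-C3, and we stop at two points to write their lengths and bond orders next to each other.

1% into the stretch of the path in which the bonds change, the electronic energy at B3LYP-D3(BJ)/def2-SVP in the gas phase stands at 18.7 kcal/mol above the minimum at the reactant end of the path; C2-C8 is 2.71 Å long (bond order 0.04), O5-C3 is 1.48 Å long (0.88).

Next we look for the top of the path. Where does it lie? The transition state comes at 40% of the stretch of the path in which the bonds change. The blind forecast that the transition state would be central holds: judged by how far the bond changes have come, the transition state is central.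

How high is that saddle point? The calculation gives a barrier of 33.4 kcal/mol in electronic energy above the minimum at the reactant end of the path at B3LYP-D3(BJ)/def2-SVP in the gas phase, beside a barrier of 38.3 kcal/mol in electronic energy above the minimum at the reactant end of the path at ωB97M-V/def2-TZVP//B3LYP-D3(BJ)/def2-SVP in the gas phase. For the height itself, the blind forecast of 31.0 kcal/mol for the barrier in electronic energy above the minimum at the reactant end of the path at B3LYP-D3(BJ)/def2-SVP in the gas phase was 2.4 kcal/mol too low.

We now ask how the two bonds stand against each other at the saddle point. O5-C3 is further along than C2-C8 at the transition state. O5-C3 is half changed at 37% of the stretch of the path in which the bonds change, and C2-C8 is half changed at 54% of that stretch. On the sequence of the two bonds, the blind forecast that O5-C3 would change before C2-C8 along the path has the numbers leaning its way: they put O5-C3 ahead, though not by enough on every measure for a firm call.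

And how many stages does the path run in? The forecast that the path would run in one stage holds: the path runs in one stage.

Now comes our second stop, with the same two bonds on the board, on the far side of the saddle point.

51% into the stretch of the path in which the bonds change, the electronic energy at B3LYP-D3(BJ)/def2-SVP in the gas phase stands at 32.0 kcal/mol above the minimum at the reactant end of the path; C2-C8 is 2.28 Å long (bond order 0.44), O5-C3 is 2.04 Å long (0.30).

At 51% of that stretch the path is not yet at its end: the energy there lies 47.9 kcal/mol above the minimum at the product end of the path. For the whole step we get a reaction energy in electronic energy between the minima at the two ends of the path at B3LYP-D3(BJ)/def2-SVP in the gas phase that comes to -15.9 kcal/mol.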